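Student: Which bonds change in this step, what does its transition state look like, and how high is its barrier? `C[N+:7](=[CH2:9])[N-:1]C(=O)C(F)(F)F.Clc1ccc([C:3]#[CH:4])cc1>>C[N:7]1[CH2:9][C:3](c2ccc(Cl)cc2)=[CH:4][N:1]1C(=O)C(F)(F)F`

Tutor: On seeing these structures the forecaster thought straight away of the trifluoroacetyl group on N1, and it reasoned that this group would pull charge away from that nitrogen. Let us set the drawing in front of us before we follow that thought. The step drawn here, read from left to right, is a 1,3-dipolar cycloaddition of an azomethine imine to an alkyne. Partner A is `[CH2:9]=[N+:7](C)[N-:1]C(=O)C(F)(F)F`, which bears N1, N7 and C9, and partner B is `[CH:4]#[C:3]c1ccc(Cl)cc1`, which bears C3 and C4. Partner A carries a methyl group on N7, and C9 is a methylene end. Partner B carries its aryl ring on C3, with the chlorine on the opposite side of that ring, and C4 bears a hydrogen. Two new bonds form, C9-C3 and N1-C4. C9-N7 drops to a single bond, and C3-C4 drops from a triple to a double bond. The product as drawn holds a five-membered ring.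

Now back to the forecast. The forecaster mistook C9 for the more nucleophilic end of partner A, which in an azomethine imine is the terminal nitrogen, N1. It expected partner B to offer its better acceptor site at C3, where the aryl ring could stabilize developing charge, but this was probably mistaken too, since in such an aryl alkyne the better acceptor site is usually the terminal carbon, C4. The forecaster concluded that C9-C3 would be the more advanced bond and that N1-C4 would lag, with the nitrogen-carbon contact the longer of the two. The forecaster judged that bond formation would be substantially begun with the ring still far from closed, and that the transition state would be central. The forecaster reasoned that the barrier would rest on two things, an acyl group stabilizing the dipole and an alkyne that would be a modest dipolarophile.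

Now we can open the calculation, and we start at the saddle point, which has a single imaginary frequency of 348i cm-1. In that motion, of the stretching of the two forming bonds in the imaginary mode, C9-C3 makes up 73%. Let us take the two contacts one at a time. The optimised structure has a C9-C3 distance of 2.26 Å at the transition state. The forecast of 2.25 Å for C9-C3 turned out 0.01 Å too short, which counts as a hit. On the nitrogen side, the same structure has an N1-C4 distance of 2.19 Å. The forecast of 2.45 Å for N1-C4 turned out 0.26 Å too long. For comparison, the path ends with a C9-C3 distance of 1.52 Å at the product end of the path and an N1-C4 distance of 1.40 Å.

Distances are one measure of progress, and electron sharing is another. By bond order is meant the Wiberg bond order in the IAO basis, by charge the IAO charge, at B3LYP-D3(BJ)/def2-SVP. The bond order of C9-C3 at the transition state, 0.29, and that of N1-C4, 0.29, are about the same. The same structure also has a bond order of 1.45 for C9-N7 at the transition state and a bond order of 2.47 for C3-C4. C9-C3 has covered 29% of the way to its product bond order, and N1-C4 has covered 27% of the way to its product bond order. On average the two forming bonds stand at 28% of their change in bond order. The blind forecast that the transition state would be central does not hold: this is an early transition state.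

That leaves the energy, so we need a convention. Energies are given in electronic energy at ωB97M-V/def2-TZVP//B3LYP-D3(BJ)/def2-SVP in the gas phase and a barrier is counted from the complex of the two partners, unless something else is named. Reshaping the partners has its price: the electronic distortion energy of partner B at B3LYP-D3(BJ)/def2-SVP in the gas phase, 9.1 kcal/mol, is smaller than that of partner A, 13.8 kcal/mol. Against that price stands an electronic interaction energy of -15.2 kcal/mol between the two distorted partners at the transition state at B3LYP-D3(BJ)/def2-SVP in the gas phase. Over the whole path the calculation has a reaction energy of -56.3 kcal/mol at ωB97M-V/def2-TZVP//B3LYP-D3(BJ)/def2-SVP in the gas phase, in electronic energy, between the minima at the two ends of the path. Now the climb itself. Level after level on the same structures (the saddle point and the minima on both sides, from B3LYP-D3(BJ)/def2-SVP), the barrier in electronic energy above the complex of the two partners in the gas phase reads 12.3 kcal/mol at B3LYP-D3(BJ)/def2-SVP, 12.2 kcal/mol at B3LYP-D3(BJ)/6-31G(d), 16.2 kcal/mol at M06-2X/6-311+G(d,p), 16.7 kcal/mol at M06-2X/def2-TZVP and 15.4 kcal/mol at ωB97M-V/def2-TZVP. The blind forecast of 18.0 kcal/mol for the barrier in electronic energy above the complex of the two partners at ωB97M-V/def2-TZVP//B3LYP-D3(BJ)/def2-SVP in the gas phase turned out 2.6 kcal/mol too high.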